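In `COC(=O)[C:1]1=[CH:8]C[CH:4]=[CH:7]1.FC[CH:9]=[O:6]>>COC(=O)[C:1]1=[CH:7][C@H:4]2C[C@@H:8]1[O:6][C@@H:9]2CF`, the ester group sits on C1, which is bonded to both C8 and C7, and the fluoromethyl group sits on the aldehyde carbon C9. C4 and C8 each carry one hydrogen and are linked through the methylene carbon of the ring. Two bonds form: C4-C9 and C8-O6. C9-O6 drops to a single bond, as do C1-C8 and C4-C7, and C7-C1 rises to a double bond. The step drawn here, read from left to right, is a hetero-Diels-Alder reaction of a diene with a heterodienophile.

Which structures does any number here rest on? The saddle point and the minima on both sides were optimised at B3LYP-D3(BJ)/def2-SVP in the gas phase, and at the saddle point the reacting atoms form a ring of six atoms, with an exo shape. Every other level named below is a single point on those structures. One convention has to be fixed before any energy: energies are given in electronic energy at B3LYP-D3(BJ)/def2-SVP in the gas phase and a barrier is counted from the separated molecules, unless something else is named.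

How high is the saddle point at the level of its own structures? The calculation gives a barrier of 13.7 kcal/mol at B3LYP-D3(BJ)/def2-SVP in the gas phase, in electronic energy, above the separated molecules. And the two ends of the step? They stand apart by a -13.6 kcal/mol reaction energy at B3LYP-D3(BJ)/def2-SVP in the gas phase, in electronic energy, between the separate, relaxed molecules of the two sides.

Can one quote that barrier with no basis set named? Hold the functional and take the other two basis sets. The first single point yields a barrier of 12.6 kcal/mol at B3LYP-D3(BJ)/6-31G(d)//B3LYP-D3(BJ)/def2-SVP in the gas phase, in electronic energy, above the separated molecules. For the two ends, it has a -14.4 kcal/mol reaction energy at B3LYP-D3(BJ)/6-31G(d)//B3LYP-D3(BJ)/def2-SVP in the gas phase, in electronic energy, between the separate, relaxed molecules of the two sides. How large is the shift? With B3LYP-D3(BJ)/def2-SVP as the reference, B3LYP-D3(BJ)/6-31G(d)//B3LYP-D3(BJ)/def2-SVP gives a barrier, counted from the separated molecules, that is 1.1 kcal/mol lower, in electronic energy in the gas phase.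

And the second basis set? Its single point yields a barrier of 17.9 kcal/mol at B3LYP-D3(BJ)/def2-TZVP//B3LYP-D3(BJ)/def2-SVP in the gas phase, in electronic energy, above the separated molecules. The ends of the step stand at a -6.2 kcal/mol reaction energy at B3LYP-D3(BJ)/def2-TZVP//B3LYP-D3(BJ)/def2-SVP in the gas phase, in electronic energy, between the separate, relaxed molecules of the two sides. Again the shift has to be asked for: with B3LYP-D3(BJ)/def2-SVP as the reference, B3LYP-D3(BJ)/def2-TZVP//B3LYP-D3(BJ)/def2-SVP gives a barrier, counted from the separated molecules, that is 4.2 kcal/mol higher, in electronic energy in the gas phase.

One level of this functional name remains, and the same question goes to it. This single point returns a barrier of 19.5 kcal/mol at B3LYP/6-31G(d)//B3LYP-D3(BJ)/def2-SVP in the gas phase, in electronic energy, above the separated molecules. Its figure for the two ends is a -8.0 kcal/mol reaction energy at B3LYP/6-31G(d)//B3LYP-D3(BJ)/def2-SVP in the gas phase, in electronic energy, between the separate, relaxed molecules of the two sides. What is the shift here? With B3LYP-D3(BJ)/def2-SVP as the reference, B3LYP/6-31G(d)//B3LYP-D3(BJ)/def2-SVP gives a barrier, counted from the separated molecules, that is 5.8 kcal/mol higher, in electronic energy in the gas phase.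

Two other functionals are left, and each has to be asked separately. What does the first of them return? The answer is a barrier of 10.8 kcal/mol at PBE0-D3(BJ)/def2-SVP//B3LYP-D3(BJ)/def2-SVP in the gas phase, in electronic energy, above the separated molecules, and for the ends of the step a -21.9 kcal/mol reaction energy at PBE0-D3(BJ)/def2-SVP//B3LYP-D3(BJ)/def2-SVP in the gas phase, in electronic energy, between the separate, relaxed molecules of the two sides. Its shift needs stating too: with B3LYP-D3(BJ)/def2-SVP as the reference, PBE0-D3(BJ)/def2-SVP//B3LYP-D3(BJ)/def2-SVP gives a barrier, counted from the separated molecules, that is 2.9 kcal/mol lower, in electronic energy in the gas phase.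

What stands at the last level? There the saddle point carries a barrier of 20.3 kcal/mol at ωB97X-D/def2-TZVP//B3LYP-D3(BJ)/def2-SVP in the gas phase, in electronic energy, above the separated molecules. For the two ends, this single point has a -11.5 kcal/mol reaction energy at ωB97X-D/def2-TZVP//B3LYP-D3(BJ)/def2-SVP in the gas phase, in electronic energy, between the separate, relaxed molecules of the two sides. One figure is still open, the shift: with B3LYP-D3(BJ)/def2-SVP as the reference, ωB97X-D/def2-TZVP//B3LYP-D3(BJ)/def2-SVP gives a barrier, counted from the separated molecules, that is 6.6 kcal/mol higher, in electronic energy in the gas phase.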